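Which number is "the barrier" of the step drawn below, and what does each candidate number count?

Read the drawn step, `FC(F)(F)O[C:9](/[CH:10]=[CH:5]\[CH:1]=[CH2:7])=[CH:6]/[CH:8]=[CH2:4]>>FC(F)(F)O[C:9]1=[CH:10]/[CH:5]=[CH:1]\[CH2:7][CH2:4]/[CH:8]=[CH:6]\1`. The chain ends C7 and C4 are methylene ends that carry hydrogen alone, and their neighbours C1 and C8 each carry one hydrogen. The trifluoromethoxy group sits on C9, in the interior of the chain, three bonds from C4 and four bonds from C7. C7-C4 forms. C1-C5, C10-C9 and C6-C8 each rise to a double bond, and C7-C1, C5-C10, C9-C6 and C8-C4 each drop to a single bond. The product `FC(F)(F)OC1=C/C=C\CC/C=C\1` is an eight-membered ring.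

The step drawn here, read from left to right, is an 8 pi electrocyclic ring closure of an octatetraene. The barrier is counted from the lowest conformer of the tetraene; the reactant end of the computed path is a coiled form of the chain that lies above that conformer, so a height counted from that end is smaller and is not the barrier of the reaction.

Several questions are open. How high does the saddle point stand over the tetraene? How does that height change from one kind of energy to the next? From which minimum is it counted? Where does the step end?

Here the level is ωB97M-V/def2-TZVP//B3LYP-D3(BJ)/def2-SVP in the gas phase, energies are told in electronic energy and a barrier is measured from the reactant at its lowest located minimum, save where something else is named. The saddle point presents a 14.5 kcal/mol barrier above the reactant at its lowest located minimum, in electronic energy at ωB97M-V/def2-TZVP//B3LYP-D3(BJ)/def2-SVP in the gas phase. Each further kind of energy keeps this saddle point and this zero. With zero-point energy included, the same saddle point shows a 14.9 kcal/mol barrier above the reactant at its lowest located minimum, in electronic energy with zero-point energy at ωB97M-V/def2-TZVP//B3LYP-D3(BJ)/def2-SVP in the gas phase. The enthalpy comes next, with a 14.0 kcal/mol barrier above the reactant at its lowest located minimum, in enthalpy at ωB97M-V/def2-TZVP//B3LYP-D3(BJ)/def2-SVP in the gas phase. Free energy in the harmonic treatment then brings a 16.5 kcal/mol barrier above the reactant at its lowest located minimum, in free energy (harmonic, 1 atm) at ωB97M-V/def2-TZVP//B3LYP-D3(BJ)/def2-SVP in the gas phase.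

The treatment of low modes after Grimme places each vibration's entropy between that of a harmonic oscillator and that of a free rotor, the softer vibration standing closer to the rotor, and it keeps zero-point energy and enthalpy harmonic. Free energy with these low modes comes to a 16.2 kcal/mol barrier above the reactant at its lowest located minimum, in free energy (low modes after Grimme, 1 atm) at ωB97M-V/def2-TZVP//B3LYP-D3(BJ)/def2-SVP in the gas phase. The standard state comes last: the harmonic treatment shows a 16.5 kcal/mol barrier above the reactant at its lowest located minimum, in free energy (harmonic, 1 M) at ωB97M-V/def2-TZVP//B3LYP-D3(BJ)/def2-SVP in the gas phase. The treatment after Grimme shows a 16.2 kcal/mol barrier above the reactant at its lowest located minimum, in free energy (low modes after Grimme, 1 M) at ωB97M-V/def2-TZVP//B3LYP-D3(BJ)/def2-SVP in the gas phase.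

Where does the count start? Every height so far shares the reactant at its lowest located minimum as zero. The path offers a second starting point, with a 4.9 kcal/mol barrier above the minimum at the reactant end of the path, in electronic energy at ωB97M-V/def2-TZVP//B3LYP-D3(BJ)/def2-SVP in the gas phase.

Where does the step lead? The step has a reaction energy that comes to -26.5 kcal/mol between the minima at the two ends of the path, in electronic energy at ωB97M-V/def2-TZVP//B3LYP-D3(BJ)/def2-SVP in the gas phase. The closure shows a reaction energy that comes to -23.6 kcal/mol between the minima at the two ends of the path, in electronic energy at B3LYP-D3(BJ)/def2-SVP in the gas phase.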